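Two bonds have to break in `CC[n:9]1[n:7][c:6](C)[o:1][c:5]1=O>>CC[N-:9][N+:7]#[C:6]C.O=[C:5]=[O:1]`: C6-O1 and N9-C5. As drawn, none forms in their place. The reactant `CC[n:9]1[n:7][c:6](C)[o:1][c:5]1=O` is a five-membered ring with an ethyl group on one nitrogen, a methyl group on a carbon and a ring carbonyl. Breaking both bonds opens that ring and leaves two molecules. C5-O1 rises to a double bond in `O=C=O`, and the remaining ring atoms stay in `CC#[N+][N-]CC`, where C6-N7 rises to a triple bond. The step drawn here, read from left to right, is a loss of carbon dioxide from a 1,3,4-oxadiazol-2(3H)-one to a nitrile imine.

What has to be known before anyone can quote a barrier for this? Three things: how high the saddle point stands, in which kind of energy that height is stated, and from which zero it is counted. Does the kind of energy move the number, and by how much? Does the zero?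

Those choices need fixing before a number can mean anything: barriers are counted from the reactant at its lowest located minimum; unless something else is named they are given in electronic energy, in the gas phase, at ωB97M-V/def2-TZVP//B3LYP-D3(BJ)/def2-SVP. On that footing the calculation finds a 59.9 kcal/mol barrier in electronic energy above the reactant at its lowest located minimum at ωB97M-V/def2-TZVP//B3LYP-D3(BJ)/def2-SVP in the gas phase.

What does the bare electronic energy leave out? Zero-point vibration is the next term to add. With it comes a 56.5 kcal/mol barrier in electronic energy with zero-point energy above the reactant at its lowest located minimum at ωB97M-V/def2-TZVP//B3LYP-D3(BJ)/def2-SVP in the gas phase. Thermal terms are the next question. Enthalpy brings a 57.3 kcal/mol barrier in enthalpy above the reactant at its lowest located minimum at ωB97M-V/def2-TZVP//B3LYP-D3(BJ)/def2-SVP in the gas phase. And free energy? The harmonic count yields a 55.0 kcal/mol barrier in free energy (harmonic, 1 atm) above the reactant at its lowest located minimum at ωB97M-V/def2-TZVP//B3LYP-D3(BJ)/def2-SVP in the gas phase.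

That count treats every vibration alike, soft ones included. The treatment of low modes after Grimme gives each vibration an entropy between that of a harmonic oscillator and that of a free rotor, the softer the vibration, the closer to the rotor, while zero-point energy and enthalpy stay harmonic. Treated this way, the step has a 55.4 kcal/mol barrier in free energy (low modes after Grimme, 1 atm) above the reactant at its lowest located minimum at ωB97M-V/def2-TZVP//B3LYP-D3(BJ)/def2-SVP in the gas phase.

One assumption is still open: the standard state. Under the other standard state, the harmonic count yields a 55.0 kcal/mol barrier in free energy (harmonic, 1 M) above the reactant at its lowest located minimum at ωB97M-V/def2-TZVP//B3LYP-D3(BJ)/def2-SVP in the gas phase. The count after Grimme yields a 55.4 kcal/mol barrier in free energy (low modes after Grimme, 1 M) above the reactant at its lowest located minimum at ωB97M-V/def2-TZVP//B3LYP-D3(BJ)/def2-SVP in the gas phase.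

From where is the climb counted? The path has a reactant end of its own, and that end can serve as a second zero. Counted from there, the calculation has a 59.9 kcal/mol barrier in electronic energy above the minimum at the reactant end of the path at ωB97M-V/def2-TZVP//B3LYP-D3(BJ)/def2-SVP in the gas phase.

Where does the step lead? The path closes with a reaction energy of 43.9 kcal/mol in electronic energy between the minima at the two ends of the path at B3LYP-D3(BJ)/def2-SVP in the gas phase. It also carries a reaction energy of 50.0 kcal/mol in electronic energy between the minima at the two ends of the path at ωB97M-V/def2-TZVP//B3LYP-D3(BJ)/def2-SVP in the gas phase.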